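`C[C:2]#[N+:6][S-:8].CC(C)(C)[C:5]#[CH:1]>>CC(C)(C)[c:5]1[c:2](C)[n:6][s:8][cH:1]1`

`C1COC([C:2]#[N+:6][S-:8])O1.CC(C)(C)[C:5]#[CH:1]>>CC(C)(C)[c:5]1[c:2](C2OCCO2)[n:6][s:8][cH:1]1`

Each of the two reactions drawn here, read from left to right, is a 1,3-dipolar cycloaddition of a nitrile sulfide to an alkyne.

One change separates the two structures: the group on C2 is a methyl group in the methyl member and a 1,3-dioxolan-2-yl group in the 1,3-dioxolan-2-yl member. That second group is a five-membered ring of three carbons and two oxygens, attached through the carbon between the two oxygens. Everything else in the drawings is shared. The dipole in each member is the chain C2, N6, S8: C2 is triple-bonded to N6, N6 carries the formal positive charge, and S8 carries the formal negative charge. The partner in both members is the same terminal alkyne: C5 bears a tert-butyl group, C1 bears the hydrogen, and C5-C1 is the triple bond. In both members C2-C5 forms and S8-C1 forms, and no bond is drawn as breaking. The varied group therefore sits directly on a reacting atom, C2, one end of the new C2-C5 bond. Each product is an isothiazole, a five-membered ring of one sulfur, one nitrogen and three carbons. Going round it: S8, N6, C2, C5, C1, back to S8. In the products C2 carries the varied group, C5 the tert-butyl group and C1 its hydrogen.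

The zero of both barriers is the separated molecules; the numbers compared are electronic energies in the gas phase; the energies at both levels rest on the geometries optimised at B3LYP-D3(BJ)/def2-SVP; a gap is called only where it is larger than 1.0 kcal/mol.

At M06-2X/def2-TZVP the barrier is 18.4 kcal/mol for the methyl member and 15.3 kcal/mol for the 1,3-dioxolan-2-yl member; the 1,3-dioxolan-2-yl member's is the lower by 3.1 kcal/mol.

For the methyl member the barrier at ωB97M-V/def2-TZVP is 16.6 kcal/mol, for the 1,3-dioxolan-2-yl member it is 13.4 kcal/mol; the 1,3-dioxolan-2-yl member's is the lower by 3.2 kcal/mol.

Set against M06-2X/def2-TZVP, ωB97M-V/def2-TZVP moves the methyl member's barrier by -1.8 kcal/mol and the 1,3-dioxolan-2-yl member's by -1.9 kcal/mol; with its sign, as the 1,3-dioxolan-2-yl member's barrier less the methyl member's, the gap reads -3.1 kcal/mol and then -3.2 kcal/mol: a move of 0.1 kcal/mol.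

With 363 pairs of 281 reactions of this class counted, barriers move by 1.9 kcal/mol in the median, gaps by 0.1 kcal/mol, each taken without its sign; in eight of ten pairs the gap moves by 0.4 kcal/mol at most; where the gap is called at M06-2X/def2-TZVP, in 131 pairs, the order holds at ωB97M-V/def2-TZVP in 108, turns in none and is too close to call in 23; this pair is one of those counted.

With a further pair of the class in view, the estimate of the gap at ωB97M-V/def2-TZVP is the gap at M06-2X/def2-TZVP, to within 0.4 kcal/mol in eight cases of ten; a single barrier is another matter: its median move, 1.9 kcal/mol, is at least twice the gap's, 0.1 kcal/mol; what is counted is what the change of level does to a pair's gap, not the error of either level.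

For this pair the gap's move is 0.1 kcal/mol: within the 0.4 kcal/mol that covers eight cases of ten; the pair's order holds: the 1,3-dioxolan-2-yl member has the lower barrier at M06-2X/def2-TZVP and at ωB97M-V/def2-TZVP.

How often such an estimate holds was counted on some computed cases of the class; for further cases it may hold less often.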